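The question is how high the barrier of the step `COC(=O)C[N+:3](=[CH2:9])[O-:4].COC[N:6]=[CH2:2]>>COC[N:6]1[O:4][N:3](CC(=O)OC)[CH2:9][CH2:2]1` is, and what that height means when one saddle point can be quoted in several kinds of energy.

The bonds to be made are C9-C2, which joins the two methylene carbons, and O4-N6, which joins the oxygen of `[CH2:9]=[N+:3]([O-:4])CC(=O)OC` to the nitrogen of `[CH2:2]=[N:6]COC`. C9-N3 drops to a single bond, and C2-N6 drops to a single bond. The formal charges on N3 and O4 are gone in the product. The result is `COCN1CCN(CC(=O)OC)O1`, a five-membered ring of two carbons, two nitrogens and one oxygen, with the methoxymethyl group on one ring nitrogen and the side chain with the ester group on the other. The transition state on this path is the endo one.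

The step drawn here, read from left to right, is a 1,3-dipolar cycloaddition of a nitrone to an imine. This way round is one of two ways in which these two partners could add; calculation alone does not settle which way such partners take in an experiment.

How high does the saddle point lie above the two separated molecules? How far does that figure move from one kind of energy to the next? And where does the step end?

The answer begins with the bare electronic energy, and it needs a convention: unless something else is named, an energy here is an electronic energy at ωB97M-V/def2-TZVP on geometries from B3LYP-D3(BJ)/def2-SVP in the gas phase and a barrier is counted from the separated molecules. On that footing the calculation finds a barrier that comes to 19.7 kcal/mol above the separated molecules, in electronic energy at ωB97M-V/def2-TZVP//B3LYP-D3(BJ)/def2-SVP in the gas phase.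

Zero-point energy is the vibrational energy that a molecule keeps even in its lowest vibrational state, and the bare electronic energy leaves it out. With this term the step has a barrier that comes to 21.4 kcal/mol above the separated molecules, in electronic energy with zero-point energy at ωB97M-V/def2-TZVP//B3LYP-D3(BJ)/def2-SVP in the gas phase.

Enthalpy is the next kind, and there the step shows a barrier that comes to 20.7 kcal/mol above the separated molecules, in enthalpy at ωB97M-V/def2-TZVP//B3LYP-D3(BJ)/def2-SVP in the gas phase. Going from electronic energy to enthalpy at B3LYP-D3(BJ)/def2-SVP in the gas phase moves the barrier, counted from the separated molecules, by 1.0 kcal/mol: the two values count as about the same.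

Free energy comes next, and the harmonic treatment yields a barrier that comes to 34.4 kcal/mol above the separated molecules, in free energy (harmonic, 1 atm) at ωB97M-V/def2-TZVP//B3LYP-D3(BJ)/def2-SVP in the gas phase. Going from electronic energy to free energy (harmonic, 1 atm) at B3LYP-D3(BJ)/def2-SVP in the gas phase raises the barrier, counted from the separated molecules, by 14.7 kcal/mol.

The low modes are the next thing to change, and the treatment after Grimme yields a barrier that comes to 35.1 kcal/mol above the separated molecules, in free energy (low modes after Grimme, 1 atm) at ωB97M-V/def2-TZVP//B3LYP-D3(BJ)/def2-SVP in the gas phase.

Now the standard state changes, and that treatment of the low modes yields a barrier that comes to 33.2 kcal/mol above the separated molecules, in free energy (low modes after Grimme, 1 M) at ωB97M-V/def2-TZVP//B3LYP-D3(BJ)/def2-SVP in the gas phase. The harmonic treatment at this standard state yields a barrier that comes to 32.5 kcal/mol above the separated molecules, in free energy (harmonic, 1 M) at ωB97M-V/def2-TZVP//B3LYP-D3(BJ)/def2-SVP in the gas phase.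

Where does the step lead? The step has a reaction energy of 0.9 kcal/mol between the minima at the two ends of the path, in electronic energy at ωB97M-V/def2-TZVP//B3LYP-D3(BJ)/def2-SVP in the gas phase. The path shows a reaction energy of 5.9 kcal/mol between the minima at the two ends of the path, in electronic energy at B3LYP-D3(BJ)/def2-SVP in the gas phase.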